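Notes to self, reading the groups at the reacting atoms straight off the drawing: `[CH:1]#[N+:8][O-:9].CO[C:4]1=[CH:7]CCCC1>>CO[C@@:4]12CCCC[C@@H:7]1[O:9][N:8]=[CH:1]2`. The step drawn here, read from left to right, is a 1,3-dipolar cycloaddition of a nitrile oxide to an alkene. In the nitrile oxide, `[CH:1]#[N+:8][O-:9]`, C1 carries one hydrogen and no other substituent; it is triple-bonded to N8, which has the formal plus charge, and O9 at the other end of the chain has the formal minus charge. The alkene partner, `CO[C:4]1=[CH:7]CCCC1`, is a cyclohexene whose double bond is C4-C7, inside the six-membered ring. C4 carries the methoxy group and a ring methylene; C7 carries one hydrogen and a ring methylene. On the product side stands `CO[C@:4]12[CH:1]=[N:8][O:9][C@H:7]1CCCC2`, two rings sharing C4-C7: a new five-membered ring of C1, N8, O9, C7 and C4, and the original six-membered carbocycle. Two bonds form. C1-C4 ties the hydrogen-bearing end of the nitrile oxide to the methoxy-bearing alkene carbon, and O9-C7 ties the oxygen to the alkene carbon with the hydrogen. C4-C7 drops to a single bond. C1-N8 is triple on the left and double on the right. N8 and O9 carry no formal charge in the product. No atom leaves either partner. C4 and C7 are stereocentres in the drawn product.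

The comparison is of electronic energies in the gas phase; reaction energies are differences between the separate, relaxed molecules of the two sides; both levels are run on one set of geometries, from B3LYP-D3(BJ)/def2-SVP. From B3LYP-D3(BJ)/def2-SVP to ωB97M-V/def2-TZVP this step's reaction energy goes from -36.9 kcal/mol to -44.0 kcal/mol: a shift of -7.1 kcal/mol. Within the class, over 1,539 counted steps, the shift has a median of -7.2 kcal/mol, eight of ten from -9.6 kcal/mol to -5.8 kcal/mol; this step, one of those counted, lies inside that span. On a further step of the class, its reaction energy at B3LYP-D3(BJ)/def2-SVP less 7.2 kcal/mol stands for the one at ωB97M-V/def2-TZVP, usually to within 2.4 kcal/mol, that span's farthest reach from its median; it is the shift's spread that the margin measures: how near either level comes to the true value is another matter. This step by the rule: -36.9 kcal/mol less 7.2 kcal/mol comes to -44.1 kcal/mol, against -44.0 kcal/mol at ωB97M-V/def2-TZVP; the difference, 0.1 kcal/mol, is inside the margin.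

How often such an estimate holds was counted on some computed cases of the class; for further cases it may hold less often.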